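3-furyl member: `c1cc(-c2ccoc2)[n:6][c:9]([N:4]=[N+:3]=[N-:7])c1>>c1cc(-c2ccoc2)[n:6]2[n:7][n:3][n:4][c:9]2c1`

Ethoxy member: `CCOc1ccc[c:9]([N:4]=[N+:3]=[N-:7])[n:6]1>>CCOc1ccc[c:9]2[n:4][n:3][n:7][n:6]12`

The two reactions shown share their class: either one, taken from left to right as drawn, is an azide-tetrazole ring closure.

Same core in the 3-furyl member and the ethoxy member: a six-membered pyridine ring with ring nitrogen N6 and, bonded to it, C9, which carries the azido chain of N4, N3 and N7. N4 is the chain atom on C9, and N7 is the free end. That is the left-hand side of each reaction: one molecule with an open azido chain. The right-hand side of each is also one molecule, made of the same atoms, now with two fused rings. New bond in both: N6-N7. Nothing is gone, since the drawing shows no bond between labelled atoms breaking. N7 is now bonded to the ring nitrogen, so N6, N7, N3, N4 and C9 make a five-membered tetrazole ring, which shares N6 and C9 with the six-membered ring. The one changed group stands on the other ring carbon bonded to N6. In the 3-furyl member, that carbon bears the 3-furyl group; in the ethoxy member, it bears the ethoxy group through its oxygen. On both sides of both reactions, the group is on that carbon, next to N6, an atom that takes a new bond.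

One definition serves both members: right-hand side less left-hand side, taken between the reactant and the product, each at its lowest located minimum; reaction energies are ranked with their signs, the more negative being the lower, and not ranked at 1.0 kcal/mol or less apart; what is compared throughout is the electronic reaction energy at B3LYP-D3(BJ)/def2-SVP; the four numbers rest on the structures optimised in the gas phase.

In the gas phase the 3-furyl member shows a reaction energy of 0.0 kcal/mol, the ethoxy member one of 9.2 kcal/mol: the 3-furyl member is lower in reaction energy by 9.2 kcal/mol.

The reaction energies in a conductor-like polarizable continuum model of toluene are -2.3 kcal/mol (the 3-furyl member) and 4.9 kcal/mol (the ethoxy member): the 3-furyl member is lower in reaction energy by 7.2 kcal/mol.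

Subtracting the 3-furyl member's reaction energy from the ethoxy member's gives the energy of a formal exchange: the ethoxy member's reaction forwards, the 3-furyl member's backwards.

As the medium changes, the 3-furyl member's reaction energy shifts by -2.3 kcal/mol, the ethoxy member's by -4.3 kcal/mol: the difference goes from +9.2 kcal/mol to +7.2 kcal/mol, a change of 2.0 kcal/mol.

For 228 counted pairs from 187 reactions of the class, this change of medium shifts a reaction energy by 3.1 kcal/mol and the difference within a pair by 0.2 kcal/mol, median sizes; in eight pairs out of ten the difference changes by at most 0.4 kcal/mol; a lower member is named in the gas phase in 61 pairs; in the conductor-like model of toluene that member stays lower in 51, gives way in none, and the call is too close in 10; this pair is one of the pairs counted for the class.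

In the case of one more pair from this class, carry the difference in the gas phase over unchanged; eight times out of ten the difference in the conductor-like model of toluene lies within 0.4 kcal/mol of that; the ranking is kept in 51 of 61 ranked pairs; for a single reaction energy the median shift is 3.1 kcal/mol: at least twice a difference's 0.2 kcal/mol; the 0.4 kcal/mol reflects how the differences scatter, not how accurate the continuum model is.

Carried over unchanged, this pair's difference would be off by 2.0 kcal/mol, outside the 0.4 kcal/mol allowed; the 3-furyl member stays the lower member, in the gas phase and in the conductor-like model of toluene.

How often such an estimate holds was counted on some computed cases of the class; for further cases it may hold less often.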